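What does this step join to what, and what barrier comes with it? Begin with the groups on the reacting atoms in `C1CC1[C:8]#[N+:2][O-:5].CC[C:9](C)=[CH2:3]>>CC[C@@:9]1(C)[C:8](C2CC2)=[N:2][O:5][CH2:3]1`. As drawn, from left to right, this step is a 1,3-dipolar cycloaddition of a nitrile oxide to an alkene. In `[O-:5][N+:2]#[C:8]C1CC1`, C8 bears a cyclopropyl group and a triple bond to N2, and N2 carries the formal positive charge and a single bond to O5, which carries the formal negative charge. In `[CH2:3]=[C:9](C)CC`, the double bond joins C9 to C3. C9 bears a methyl group and an ethyl group, and C3 is a methylene end with two hydrogens and no carbon substituent. Two bonds form, C8-C9 and O5-C3, one at each end of the three-atom unit C8, N2, O5. C9-C3 drops to a single bond, and C8-N2 drops to a double bond. In `CC[C@:9]1(C)[CH2:3][O:5][N:2]=[C:8]1C1CC1` the five-membered ring runs C8, N2, O5, C3, C9, and N2 and O5 are free of formal charge. C9 now has four different groups on it, and the drawing gives it one configuration. The level is B3LYP-D3(BJ)/def2-SVP throughout, and the kind of energy is electronic; the zero of every barrier is the separated molecules; the geometries are those optimised in the gas phase, and a solvent model enters by single-point energies on them. In the gas phase this step's barrier is 12.6 kcal/mol; in a conductor-like polarizable continuum model of toluene it is 13.5 kcal/mol: the change of medium shifts the barrier by +0.9 kcal/mol. In the class as counted, 1,540 steps, the shift of the barrier has +0.9 kcal/mol as its median and +0.5 kcal/mol to +1.5 kcal/mol as the span of eight in ten; this step is one of the counted; it lies within that span. As for a further step of this class, the barrier in the gas phase plus 0.9 kcal/mol serves as the estimate of the one in the conductor-like model of toluene; that estimate has a margin of 0.6 kcal/mol, the farthest that the span runs from its median; the margin is as wide as the shift scatters in the class and says nothing of a model's accuracy; more than half of the median shift is margin here (0.6 kcal/mol of 0.9 kcal/mol): the direction carries to a further step, the size much less so. Put to this step, the rule gives 12.6 kcal/mol plus 0.9 kcal/mol, or 13.5 kcal/mol: to the tenth the barrier computed in the conductor-like model of toluene; with nothing added the gap would be 0.9 kcal/mol.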